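`[BH3-:7][NH3+:1].C[C:6](C)=[N:4]c1ccncc1>>[BH2:7][NH2:1].C[CH:6](C)[NH:4]c1ccncc1`

`[BH3-:7][NH3+:1].C[C:6](C)=[N:4]c1cccc(F)c1>>[BH2:7][NH2:1].C[CH:6](C)[NH:4]c1cccc(F)c1`

Taken from left to right as drawn, each of the two reactions is a transfer of two hydrogens from an amine borane to an imine.

The single change between the 4-pyridyl member and the 3-fluorophenyl member is the group on N4. On the left-hand side of each reaction stand the amine borane, with H1 on N1 and H7 on B7, and the imine, whose N4 is joined to C6 by a double bond. On the right-hand side stand two molecules: one holds B7 and N1 and carries neither formal charge of the left-hand side, and the other is an amine with the former H1 on N4 and the former H7 on C6. In both members the right-hand side has two bonds that the left-hand side lacks, H1-N4 and H7-C6, and two bonds are gone, H1-N1 and B7-H7. C6-N4 drops to a single bond. The changed group is bound to N4 through a ring carbon on both sides, so it sits on an atom whose bonds change. In the 4-pyridyl member it is a six-membered ring with a ring nitrogen across the ring from that carbon. In the 3-fluorophenyl member it is a six-carbon ring in which one ring carbon separates that carbon from the carbon bearing fluorine. The ring nitrogen and the fluorine sit further off from the atoms whose bonds change.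

The four reaction energies are electronic energies, computed for the gas phase; either member's reaction energy is a difference between the separate, relaxed molecules of the two sides: right-hand side less left-hand side; the structures of reactants and products were optimised once, at B3LYP-D3(BJ)/def2-SVP, and both levels use them; lower means more negative or less positive, and a lower member is named only where the two differ by more than 1.0 kcal/mol.

Taken at B3LYP/def2-SVP, the reaction energy is -30.3 kcal/mol in the 4-pyridyl member's case and -29.3 kcal/mol in the 3-fluorophenyl member's; with a difference of 1.0 kcal/mol no lower member is named.

The reaction energies at B3LYP-D3(BJ)/def2-SVP are -30.7 kcal/mol (the 4-pyridyl member) and -29.6 kcal/mol (the 3-fluorophenyl member); the difference comes to 1.1 kcal/mol, and the lower value belongs to the 4-pyridyl member.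

Run the 3-fluorophenyl member's reaction forwards and the 4-pyridyl member's backwards, on paper: the energy of that exchange is the 3-fluorophenyl member's reaction energy less the 4-pyridyl member's.

On going from B3LYP/def2-SVP to B3LYP-D3(BJ)/def2-SVP the reaction energy of the 4-pyridyl member shifts by -0.4 kcal/mol, the one of the 3-fluorophenyl member by -0.3 kcal/mol; that takes the difference from +1.0 kcal/mol to +1.1 kcal/mol: a change of 0.1 kcal/mol.

The count for this class covers 152 pairs built from 126 reactions: this change of level shifts a reaction energy by 0.3 kcal/mol and the difference within a pair by 0.2 kcal/mol, median sizes; in eight pairs out of ten the difference changes by at most 0.7 kcal/mol; a lower member is named at B3LYP/def2-SVP in 98 pairs; at B3LYP-D3(BJ)/def2-SVP that member stays lower in 90, gives way in none, and the call is too close in 8; the pairs counted for the class include this pair.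

Given a further pair from this class, the difference at B3LYP/def2-SVP is kept as the estimate at B3LYP-D3(BJ)/def2-SVP, with 0.7 kcal/mol either way covering eight cases out of ten; the ranking is kept in 90 of 98 ranked pairs; for a single reaction energy the median shift is 0.3 kcal/mol: above a difference's 0.2 kcal/mol, yet under twice that; the 0.7 kcal/mol reflects how the differences scatter, not how accurate either level is.

Held against that rule, this pair's difference changes by 0.1 kcal/mol, within the rule's 0.7 kcal/mol; the call is too close at B3LYP/def2-SVP; at B3LYP-D3(BJ)/def2-SVP the lower reaction energy belongs to the 4-pyridyl member.

How often such an estimate holds was counted on some computed cases of the class; for further cases it may hold less often.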